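`C1=NC[C@H:8]([C:5]#[N:2])N1`

Look at the ring of three atoms in which everything happens: at the saddle point the reacting atoms C8, C5 and N2 form that ring. You can read the whole step off the drawn structures, `C1=NC[C@H:8]([C:5]#[N:2])N1>>C1=NC[C@H:8]([N+:2]#[C-:5])N1`. In the reactant `[N:2]#[C:5][C@H:8]1CN=CN1` the cyano group hangs on the ring carbon C8 through its carbon C5. In the product `[C-:5]#[N+:2][C@H:8]1CN=CN1` the same two atoms are still joined by a triple bond, but now the nitrogen holds on to C8, with a formal positive charge on N2 and a formal negative charge on C5. Which bonds have to change for that? Two of them: C5-C8 breaks and N2-C8 forms. The five-membered ring that carries C8 keeps all its bonds as drawn.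

So the group turns round on one carbon atom. How high is the climb to the point where it is held by both ends? And how much does the answer move when you ask another level about the same structures? Before you hear any energy you need the convention: the level is B3LYP-D3(BJ)/def2-SVP in the gas phase and the energies are given in electronic energy, unless something else is named; a barrier is counted from the minimum at the reactant end of the path.

Take the barriers one level after another. On its own geometries, the calculation gives a barrier of 53.2 kcal/mol in electronic energy above the minimum at the reactant end of the path at B3LYP-D3(BJ)/def2-SVP in the gas phase. What does the next functional say? Single points on the same structures give a barrier of 51.6 kcal/mol in electronic energy above the minimum at the reactant end of the path at M06-2X/def2-TZVP//B3LYP-D3(BJ)/def2-SVP in the gas phase. The third level in line gives a barrier of 50.3 kcal/mol in electronic energy above the minimum at the reactant end of the path at ωB97M-V/def2-TZVP//B3LYP-D3(BJ)/def2-SVP in the gas phase.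

Now the two ends of the path. What separates the two minima? The calculation gives a reaction energy of 16.4 kcal/mol in electronic energy between the minima at the two ends of the path at B3LYP-D3(BJ)/def2-SVP in the gas phase. Next you get a reaction energy of 16.3 kcal/mol in electronic energy between the minima at the two ends of the path at M06-2X/def2-TZVP//B3LYP-D3(BJ)/def2-SVP in the gas phase. Then comes a reaction energy of 16.5 kcal/mol in electronic energy between the minima at the two ends of the path at ωB97M-V/def2-TZVP//B3LYP-D3(BJ)/def2-SVP in the gas phase.

Finally, set each barrier against the one from the geometry's own level, in the same order. According to the calculation, going from B3LYP-D3(BJ)/def2-SVP to M06-2X/def2-TZVP//B3LYP-D3(BJ)/def2-SVP, in electronic energy in the gas phase, lowers the barrier, counted from the minimum at the reactant end of the path, by 1.5 kcal/mol. And for the other functional, going from B3LYP-D3(BJ)/def2-SVP to ωB97M-V/def2-TZVP//B3LYP-D3(BJ)/def2-SVP, in electronic energy in the gas phase, lowers the barrier, counted from the minimum at the reactant end of the path, by 2.9 kcal/mol.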